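Look at what sits on the reacting atoms before anything else. The reaction on the board is `CC(=O)[C:3]#[N+:4][N-:8]C.C[Si](C)(C)[C:7]#[CH:6]>>CC(=O)[c:3]1[n:4][n:8](C)[c:7]([Si](C)(C)C)[cH:6]1`. On the left-hand partner, C3 carries an acetyl group, N8 carries a methyl group, and N4 stands between the two with nothing else attached. N4 is drawn with a positive charge and N8 with a negative one, and C3-N4 is drawn as a triple bond. On the other partner, C7 carries the trimethylsilyl group, C6 carries a hydrogen, and C6-C7 is drawn as a triple bond as well. What kind of step is this? The step drawn here, read from left to right, is a 1,3-dipolar cycloaddition of a nitrile imine to an alkyne.

You can read the new connections straight from the two sides of the arrow. Two bonds form, C3-C6 and N8-C7. The product has a ring of five atoms. In that ring you find the acetyl group on C3, and you find C7 with its trimethylsilyl group right next to N8 with its methyl group. C6 keeps its hydrogen and stands next to C3.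

Before you follow the path, fix your yardsticks. Energies are given in electronic energy at B3LYP-D3(BJ)/def2-SVP in the gas phase, unless something else is named, and a barrier is counted from the complex of the two partners. Bond orders are Wiberg bond orders in the IAO basis.

Now walk along the path from the reactant end. Where does the transition state lie? The transition state lies at 10% of the stretch of the path in which the bonds change. How high is it? The calculation gives a barrier of 5.6 kcal/mol above the complex of the two partners, in electronic energy at B3LYP-D3(BJ)/def2-SVP in the gas phase. Right beside it stands a barrier of 8.6 kcal/mol above the complex of the two partners, in electronic energy at ωB97M-V/def2-TZVP//B3LYP-D3(BJ)/def2-SVP in the gas phase. How far have the two forming bonds come at that saddle point? The two forming bonds have made 11% of their change in bond order at the transition state, on average: by that measure (under 40% early, over 60% late) it is early; where it lies on the way, in per cent of the stretch, is another measure.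

Now keep your eye on C3-C6 and N8-C7. The point at 25% of the stretch of the path in which the bonds change has an electronic energy at B3LYP-D3(BJ)/def2-SVP in the gas phase of 0.2 kcal/mol above the complex of the two partners, with 1.87 Å for C3-C6 (bond order 0.56), 2.80 Å for N8-C7 (0.19). Do these two bonds change together or one after the other? Along the path C3-C6 changes before N8-C7. And when is each of them half changed? C3-C6 is half changed at 28% of the stretch of the path in which the bonds change, and N8-C7 is half changed at 68% of that stretch. The path runs in one stage.

Stay with C3-C6 and N8-C7 for the next point. The point at 100% of the stretch of the path in which the bonds change has an electronic energy at B3LYP-D3(BJ)/def2-SVP in the gas phase of 79.8 kcal/mol below the complex of the two partners, with 1.42 Å for C3-C6 (bond order 1.26), 1.50 Å for N8-C7 (1.15). The path goes on beyond the point at 100% of that stretch: the energy there is still 21.0 kcal/mol above the minimum at the product end of the path. The step has a -100.8 kcal/mol reaction energy between the minima at the two ends of the path, in electronic energy at B3LYP-D3(BJ)/def2-SVP in the gas phase.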